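`N#C[C:6]1(C#N)[CH2:9][N:3]1c1cc(F)cc(F)c1>>N#C[C-:6](C#N)[N+:3](c1cc(F)cc(F)c1)=[CH2:9]`

`N#C[C:6]1(C#N)[CH2:9][N:3]1c1c(F)c(F)c(F)c(F)c1F>>N#C[C-:6](C#N)[N+:3](c1c(F)c(F)c(F)c(F)c1F)=[CH2:9]`

Read from left to right, both reactions drawn here are of one class: each is a ring opening of an aziridine to an azomethine ylide.

The single change between the two structures is the aryl ring on N3. The 3,5-difluorophenyl member has two fluorine atoms on that ring, with hydrogen on the other three free ring carbons. The pentafluorophenyl member has a fluorine atom on all five free ring carbons. The rest of the two drawings is the same.

Each reactant is an aziridine, a three-membered ring of one nitrogen and two carbons. The ring nitrogen is N3, which is bonded to C6, to C9 and to the aryl ring. C6 carries two cyano groups, and C9 is a methylene carbon.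

In both reactions C6-C9 breaks, and that is the one bond drawn as breaking; none is drawn as forming. N3-C9 rises to a double bond. The changed group therefore sits on N3, an atom directly bonded to both ends of the breaking bond and one end of the bond that becomes double. The fluorine atoms lie further off, out on the aryl ring.

Each product is an open chain with N3 in the middle. N3 bears a formal positive charge and still holds its aryl ring. C9 is a methylene end, and C6 bears a formal negative charge and keeps both cyano groups.

At 1.0 kcal/mol or less a gap counts as too close to call; the kind of energy and the medium stay the same throughout: electronic energy, in the gas phase; both levels use one set of geometries, optimised at B3LYP-D3(BJ)/def2-SVP; the zero of both barriers is the reactant at its lowest located minimum.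

The 3,5-difluorophenyl member comes to a barrier of 24.9 kcal/mol at B3LYP-D3(BJ)/def2-SVP, the pentafluorophenyl member to one of 29.2 kcal/mol; the 3,5-difluorophenyl member's is the lower by 4.3 kcal/mol.

For the 3,5-difluorophenyl member the barrier at B3LYP-D3(BJ)/def2-TZVP is 25.6 kcal/mol, for the pentafluorophenyl member it is 30.2 kcal/mol: the two lie 4.6 kcal/mol apart, and the 3,5-difluorophenyl member has the lower barrier.

Between B3LYP-D3(BJ)/def2-SVP and B3LYP-D3(BJ)/def2-TZVP the two barriers move by +0.7 kcal/mol (the 3,5-difluorophenyl member) and +1.0 kcal/mol (the pentafluorophenyl member); the gap, the pentafluorophenyl member's barrier less the 3,5-difluorophenyl member's, goes from +4.3 kcal/mol to +4.6 kcal/mol: a move of 0.3 kcal/mol.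

With 90 pairs of 50 reactions of this class counted, barriers move by 0.6 kcal/mol in the median, gaps by 0.1 kcal/mol, each taken without its sign; in eight of ten pairs the gap moves by 0.1 kcal/mol at most; where the gap is called at B3LYP-D3(BJ)/def2-SVP, in 16 pairs, the order holds at B3LYP-D3(BJ)/def2-TZVP in 14, turns in none and is too close to call in 2; this pair is among those counted.

Should a further pair of this class come up, the estimate of the gap at B3LYP-D3(BJ)/def2-TZVP is the gap at B3LYP-D3(BJ)/def2-SVP, to within 0.1 kcal/mol in eight cases of ten; against a gap's 0.1 kcal/mol, a barrier's own median move is 0.6 kcal/mol: twice as much or more; these numbers are on the change of level alone, not on how true either level is.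

For this pair the gap's move is 0.3 kcal/mol: beyond the 0.1 kcal/mol that covers eight cases of ten; the order of the two holds, with the 3,5-difluorophenyl member the lower at B3LYP-D3(BJ)/def2-SVP as at B3LYP-D3(BJ)/def2-TZVP.

How often such an estimate holds was counted on some computed cases of the class; for further cases it may hold less often.

B3LYP-D3(BJ)/def2-TZVP puts the barriers too low: on the same geometries ωB97M-V/def2-TZVP gives 33.3 kcal/mol for the 3,5-difluorophenyl member and 38.5 kcal/mol for the pentafluorophenyl member.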